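First the drawing: `Cc1nc(N2CCC([N:5]([C@@H]3CCCC[C@H]3O)CCC[CH2:4][Br:1])CC2)c(cc1C(=O)OC)C(=O)OCC>>O[C@H]1[C@H]([N+:5]2(CCC[CH2:4]2)C2CCN(c3c(cc(c(C)n3)C(OC)=O)C(OCC)=O)CC2)CCCC1.[Br-:1]`. The forecaster thought of charge before anything else. It reasoned that a neutral molecule would become a cation and an anion. This is a cyclisation in which an amine displaces bromide from its own chain.

I read the structures and commit to what they show. N5 carries a four-carbon chain. C4 is the terminal carbon of that chain and bears Br1. N5 also carries a cyclohexane ring with a hydroxyl group and a piperidine ring. N5-C4 forms and C4-Br1 breaks. The new ring in the product has five atoms.

Now the forecaster's weighing. It reasoned that in the gas phase nothing would ease this separation of charge. It expected a late transition state for that reason, with C4-Br1 stretched well beyond its normal length. Next came what should help. Bromide should be a good leaving group. The tether should hold the nitrogen close to its target. The forecaster thought the hydroxyl group might make a weak contact with the departing bromine. That contact should ease the growing negative charge. Then came what should hurt. The forecaster reasoned that the two rings on N5 would keep C4 at a distance, so N5-C4 should remain clearly longer than its final length. The four-carbon tether should also cost something, since the approach could not be perfectly collinear. The forecaster concluded with a figure for the barrier and one for each changing bond.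

I turn to the calculation. OrbMol v2 (a neural network potential) provided the coordinates and energies. The zero is the starting minimum, with gas-phase free energy (298 K and 1 atm, low modes treated after Grimme).

I take the energies first. For the overall step the computation shows a 5.1 kcal/mol reaction energy from start to end of the path, where the products remain together as an ion pair. For the climb it has a barrier of 23.7 kcal/mol. The blind guess of 23.0 kcal/mol for the barrier lies 0.7 kcal/mol under the calculated value. The barrier rests on one starting conformer.

Next I ask about the bonds at the transition state. GFN2-xTB provided the Wiberg bond orders. The two changing bonds appear there as N5-C4 with a bond order of 0.31 at the saddle point and C4-Br1 with a bond order of 0.56. These bond orders put the transition state earlier than the forecaster expected.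

I go to the lengths now, the breaking bond to begin with. The reactant has a C4-Br1 distance of 1.95 Å at the start of the path, and the saddle point has C4-Br1 measuring 2.50 Å in the transition structure. The guess of 2.60 Å for C4-Br1 is 0.10 Å longer than the calculated value.

One bond remains. The optimised product structure has N5-C4 of length 1.53 Å at the end of the path, and the saddle point has N5-C4 measuring 2.09 Å in the transition state. The forecast of 2.03 Å for N5-C4 is 0.06 Å shorter than the calculated value. The potential stands in for ωB97M-V with def2-TZVPD. The uphill reaction energy belongs to the gas phase. A polar solvent stabilises the ammonium and bromide ions, and there such a ring closure runs downhill.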